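`Fc1ccc([C:5](=[O:1])[N-:2][N+:8]#[C:7]c2ccccc2)cc1`

The bond to be made is C7-O1, and no bond is broken outright: `Fc1ccc([C:5](=[O:1])[N-:2][N+:8]#[C:7]c2ccccc2)cc1>>Fc1ccc(-[c:5]2[o:1][c:7](-c3ccccc3)[n:8][n:2]2)cc1`. The step drawn here, read from left to right, is a ring closure of an N-acyl nitrile imine to a 1,3,4-oxadiazole. The reactant is an open chain of five atoms in the order O1, C5, N2, N8, C7. O1 is a carbonyl oxygen, double-bonded to C5. C5 carries a phenyl ring with fluorine para to the point of attachment, and it is also bonded to N2, which bears the formal negative charge. N2 is bonded to N8, which bears the formal positive charge. N8 is joined to C7 by a triple bond, and C7 carries an unsubstituted phenyl ring. The two formal charges sit on neighbouring nitrogens, and the molecule as a whole is neutral. The product is a five-membered ring of O1, C5, N2, N8 and C7, with no formal charges, and it holds one oxygen and two nitrogens. The new bond C7-O1 closes that ring between the two ends of the chain. O1 then stands bonded to two carbons, C5 and C7. In the drawing of the product with its double bonds written out, C5-O1 drops to a single bond and N2-C5 rises to a double bond. C7-N8, a triple bond in the reactant, is a double bond in the product. The geometries are those optimised in the gas phase, and a solvent model enters by single-point energies on them; the zero of every barrier is the reactant at its lowest located minimum; the level is B3LYP-D3(BJ)/def2-SVP throughout, and the kind of energy is electronic. In the gas phase this step's barrier is 6.6 kcal/mol; in a conductor-like polarizable continuum model of acetonitrile it is 8.2 kcal/mol: a change of +1.6 kcal/mol. With 134 steps of this class counted, a median shift of +1.5 kcal/mol is found, and a span of +0.6 kcal/mol to +1.9 kcal/mol for eight of ten; this step is one of the counted; it lies within that span. Turning to a further step of this class, to get the barrier in the conductor-like model of acetonitrile, add 1.5 kcal/mol to the one in the gas phase, plus or minus 0.9 kcal/mol, the span's greatest distance from the median; the margin speaks of the shift alone and leaves open whether the continuum model is right; the margin of this class is larger than half of its median shift (0.9 kcal/mol against 1.5 kcal/mol): in eight of ten counted steps the barrier shifts the same way, by +0.6 kcal/mol at one end and +1.9 kcal/mol at the other. Taking this step as the case, 6.6 kcal/mol plus 1.5 kcal/mol is 8.1 kcal/mol, beside 8.2 kcal/mol computed in the conductor-like model of acetonitrile, so that 0.1 kcal/mol lies between the two, inside the margin; had nothing been added, 1.6 kcal/mol would lie between the two.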